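Which bonds change in the step `C[C:8](=[C:4]=O)[C@H:7](N)O>>C/[C:8]([CH:4]=O)=[C:7](\N)O`, and what barrier does it carry?

The ring of atoms in which the bonds change has four members at the saddle point: H7, C7, C8 and C4. The class of this step gathers steps that start from one molecule, drawn from a public data set and recomputed at one level, in each of which, as here, a carbon-hydrogen bond forms, a carbon-hydrogen bond breaks, a carbon-carbon single bond becomes a double bond and a carbon-carbon double bond becomes a single bond. In the steps of one class the same bonds change and the same ones share an atom; the members have at most 8 non-hydrogen atoms.

The reactant is a ketene: C4 stands between a double bond to oxygen and a double bond to C8. C8 carries a methyl group and is joined by a single bond to C7. C7 is a stereocentre as drawn and carries an amino group, a hydroxyl group and the hydrogen H7. C4 bears no hydrogen in the reactant. In the step, C7-H7 breaks and C4-H7 forms. C7-C8 rises to a double bond, and C8-C4 drops to a single bond. The product is an open-chain molecule with a new double bond between C7 and C8: C7 now bears the amino and hydroxyl groups and no hydrogen, C8 bears the methyl group and C4, and C4, with the former H7 and its oxygen, is an aldehyde carbon.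

One level throughout, B3LYP-D3(BJ)/def2-SVP, gas phase, geometries and harmonic frequencies included; in this class one molecule passes through the saddle point; each barrier is taken from the minimum at the reactant end of the path. Vibrations keep half a quantum each even at absolute zero: the zero-point energy; its change on the way to the saddle point goes into the barrier. This step's barrier is 34.5 kcal/mol in electronic energy and 31.1 kcal/mol with zero-point energy: a correction of -3.4 kcal/mol. The class is counted over 194 steps: their median correction is -4.1 kcal/mol, and four in five of them fall between -4.6 kcal/mol and -3.4 kcal/mol; the step told here lies at the upper end of that range. With 4.1 kcal/mol taken off, the electronic barrier met the barrier with zero-point energy within 0.7 kcal/mol in at least four of five counted steps; the same serves for a further step of the class. On this step the rule predicts 30.4 kcal/mol, the calculation finds 31.1 kcal/mol, 0.7 kcal/mol away, inside the margin.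

How often such an estimate holds was counted on some computed cases of the class; for further cases it may hold less often.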